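In `O=[S:1]1(=O)[CH2:7][CH:9]=[C:6](c2c(F)c(F)c(F)c(F)c2F)[CH2:3]1` the sulfur atom S1 carries two oxygen atoms and is part of a five-membered ring, bonded there to two methylene groups, C3 and C7. C3 has C6 as its neighbour. C6 bears the pentafluorophenyl group and is joined by the ring's double bond to C9. C9 carries one hydrogen and links on to C7. The fluorinated ring thus stands on an inner carbon, one atom away from S1 on the side of C3, while the carbons on the other side of the ring carry hydrogen alone.

What has to change on the way to the products? The two bonds C7-S1 and C3-S1 break, and the sulfur leaves with its two oxygen atoms as `O=S=O`. In the same step C7-C9 rises to a double bond, C6-C3 rises to a double bond and C9-C6 drops to a single bond. That gives the diene `[CH2:7]=[CH:9][C:6](=[CH2:3])c1c(F)c(F)c(F)c(F)c1F`, with the pentafluorophenyl group on C6.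

Where do the energies of this step come from? The saddle point and the minima on both sides were optimised at B3LYP-D3(BJ)/def2-SVP, and every other level here is a single point on those geometries. Two questions stay open. How much does the barrier of this one saddle point depend on the level? And what does each level give for the reaction energy? What follows is electronic energy at B3LYP-D3(BJ)/def2-SVP in the gas phase wherever nothing else is named, with each barrier counted from the reactant at its lowest located minimum.

What does going to another level do to the barrier? In electronic energy in the gas phase, the change from B3LYP-D3(BJ)/def2-SVP to PBE0-D3(BJ)/def2-TZVP//B3LYP-D3(BJ)/def2-SVP raises the barrier, counted from the reactant at its lowest located minimum, by 13.1 kcal/mol. The next level shares its basis set with the geometry's own level. In electronic energy in the gas phase, the change from B3LYP-D3(BJ)/def2-SVP to ωB97X-D/def2-SVP//B3LYP-D3(BJ)/def2-SVP raises the barrier, counted from the reactant at its lowest located minimum, by 9.0 kcal/mol.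

How high is the barrier itself at each level? Taking the levels in the same order, the barrier in electronic energy above the reactant at its lowest located minimum in the gas phase, always with the saddle point and the minima on both sides as optimised at B3LYP-D3(BJ)/def2-SVP, comes to 20.4 kcal/mol at B3LYP-D3(BJ)/def2-SVP, 33.5 kcal/mol at PBE0-D3(BJ)/def2-TZVP and 29.4 kcal/mol at ωB97X-D/def2-SVP.

What remains is the energy of the products against the ring. For this loss of sulfur dioxide the calculation gives an 8.2 kcal/mol reaction energy in electronic energy between the separate, relaxed molecules of the two sides at B3LYP-D3(BJ)/def2-SVP in the gas phase. Beside it stands a 25.5 kcal/mol reaction energy in electronic energy between the separate, relaxed molecules of the two sides at PBE0-D3(BJ)/def2-TZVP//B3LYP-D3(BJ)/def2-SVP in the gas phase. The third value is an 11.8 kcal/mol reaction energy in electronic energy between the separate, relaxed molecules of the two sides at ωB97X-D/def2-SVP//B3LYP-D3(BJ)/def2-SVP in the gas phase. Outside that comparison, ωB97M-V/def2-TZVP, which benchmarks usually find more accurate, gives this step a barrier of 34.5 kcal/mol and a reaction energy of +17.0 kcal/mol on the same geometries.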